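How far along its path does the saddle point of this step lie, and where does that stand among steps of its kind?

Let us take it patiently, from the structures. Begin at the reactant end of the path, before any bond has started to change. Two molecules stand there, and the step as drawn runs `C/[N+:4]([CH2-:8])=[CH:7]\C#N.CN(C)C(=O)[CH:9]=[CH2:3]>>CN(C)C(=O)[C@H:9]1[CH2:8][N:4](C)[C@@H:7](C#N)[CH2:3]1`. As drawn, from left to right, this step is a 1,3-dipolar cycloaddition of an azomethine ylide to an alkene.

Take the ylide. Its nitrogen, N4, carries a formal positive charge and has three neighbours: a methyl group, C8 through a single bond, and C7 through a double bond. C8 is a methylene end with a formal negative charge. C7 holds one hydrogen and a cyano group. The atoms C8, N4 and C7 make up the reacting unit of this partner, with the methyl group on its middle atom, the cyano group on one end and only hydrogens on the other.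

Now the alkene. Its two carbons are C3 and C9, joined by the double bond. C3 is a methylene end with two hydrogens. C9 holds one hydrogen and the carbonyl carbon of a dimethylamide group, which places that group directly on a reacting atom.

Which bonds change? Look at the product, a five-membered ring, and walk round it: N4, C7, C3, C9, C8 and back to N4. Two bonds form in the same step, C7-C3 and C8-C9. C3-C9 drops to a single bond, and so does N4-C7. The carbon bearing the cyano group is joined to the methylene end of the alkene, and the methylene end of the ylide is joined to the carbon bearing the dimethylamide group. In the ring, C3 stands between the two substituted carbons on one side, while N4, still holding its methyl group, and C8 stand between them on the other. C7 and C9 are stereocentres in the product as drawn.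

The transition state of this step is the endo one, with the amide's carbonyl group s-cis to the C3-C9 double bond. A path was followed from that saddle point down to both ends, the complex of the two partners on one side and the ring on the other. The question now is how far the forming bonds have come at the saddle point of that path.

At B3LYP-D3(BJ)/def2-SVP in the gas phase: electronic energies, counted from the complex of the two partners; a bond's progress is the share made of its change in Wiberg bond order between the path's two ends. 2.3 kcal/mol is the barrier, -43.3 kcal/mol the reaction energy. At the saddle point C7-C3 measures 2.30 Å (bond order 0.31) and C8-C9 measures 2.50 Å (bond order 0.22). There the two forming bonds have come 23% of their way on the mean; in its class, 258 steps computed alike, the median is 27% and eight of ten lie between 20% and 30%: this step lies inside that span. These steps split at their median reaction energy, -43.0 kcal/mol: the more downhill half has its saddle points at a median of 26%, the other half at 27%: within a point of each other: in this class the two halves do not part; this step is of the more downhill half. Three classes computed alike, in the order of their median reaction energies, each with that median and with the median of how far the bonds have come at its saddle points: this step's class, 258 steps: -43.0 kcal/mol, 27%; a 6 pi electrocyclic ring closure, 174 steps: -22.7 kcal/mol, 40%; a loss of dihydrogen from a five-membered ring (a 1,4-elimination across the ring), 128 steps: +10.1 kcal/mol, 47%. Within 7 points of the median of this step's class: there lie eight of ten or more of its steps, and so much a next step of the class has to allow for. For steps of this kind the more reliable ωB97M-V/def2-TZVP puts the reaction energy about 9 kcal/mol lower than B3LYP-D3(BJ)/def2-SVP does, which would make it about -52 kcal/mol for this step. At ωB97M-V/def2-TZVP the median reaction energy for this step's class would be about -52 kcal/mol in place of -43.0 kcal/mol.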